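How do the bonds of `C[C:1]1=[C:7](Oc2ccccc2)[CH2:9][C:4](=O)[O:5][CH2:8]1>>C[C:1]([C:7](Oc1ccccc1)=[CH2:9])=[CH2:8].O=[C:4]=[O:5]` have to change, and how high is the barrier of this step?

Two bonds have to break, C9-C4 and C8-O5; three bonds, C9-C7, C1-C8 and O5-C4, each rise to a double bond; and C7-C1 drops to a single bond.

The step drawn here, read from left to right, is a retro-hetero-Diels-Alder loss of carbon dioxide from a 3,6-dihydro-2-pyranone to a diene.

Start with the reactant, `C[C:1]1=[C:7](Oc2ccccc2)[CH2:9][C:4](=O)[O:5][CH2:8]1`, a ring of six atoms: going round, these are C1, C7, C9, C4, O5 and C8. C1 and C7 carry the double bond of the ring. C1 bears a methyl group. C7 bears a phenoxy group, attached through its oxygen. C9 and C8 are both methylene carbons: C9 stands between C7 and C4, and C8 stands between C1 and O5. C4 is the carbonyl carbon of the cyclic ester, and it carries a carbonyl oxygen outside the ring. O5 is the ring oxygen of the ester, joined to C4 and to C8.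

Now take the two breaking bonds in turn. C9-C4 breaks, and this detaches the carbonyl carbon from one methylene carbon. C8-O5 breaks, and this detaches the ring oxygen from the other methylene carbon. The six-membered ring is open once both are gone. The methyl group on C1 and the phenoxy group on C7 stay bonded where they are drawn.

The new molecules are the diene `[CH2:8]=[C:1](C)[C:7](=[CH2:9])Oc1ccccc1`, whose two double bonds end in the methylene carbons C8 and C9, and carbon dioxide, `O=[C:4]=[O:5]`, in which C4 bears two oxygens, O5 among them.

Both barriers count from the reactant at its lowest located minimum, at B3LYP-D3(BJ)/def2-SVP, with geometries and harmonic frequencies of that level, as an ideal gas at 298.15 K and 1 atm; in this class one molecule passes through the saddle point.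

The Gibbs free energy of activation is the electronic barrier plus the changes in zero-point energy and thermal enthalpy, plus the entropy term, which is minus the temperature times the change in entropy.

In electronic energy 32.4 kcal/mol, in free energy 31.7 kcal/mol: this reaction's correction comes to -0.7 kcal/mol.

491 reactions of the class are counted: their median correction is -2.2 kcal/mol, and four of five run from -2.9 kcal/mol to -1.4 kcal/mol; here it lies over that range.

Taking 2.2 kcal/mol off the electronic barrier of each of these reactions gave the one in free energy to within 0.8 kcal/mol in at least four cases in five: the margin to keep.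

Here: 32.4 kcal/mol less 2.2 kcal/mol leaves 30.2 kcal/mol, against 31.7 kcal/mol computed: 1.5 kcal/mol apart, outside the margin.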